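The question is which bonds change in the step `CC(C)[C:1](=[O:4])[CH:8](O)[NH:5]C>>CC(C)[C:1]1([NH:5]C)[O:4][CH:8]1O` and what barrier it has. The steps of its class are taken from two public data sets and computed anew: those in which the same pattern of bonds between the same elements forms, breaks and changes in order. C1 is the carbonyl carbon of a ketone: it carries O4 by a double bond and is bonded also to an isopropyl group and to C8. C8 is the neighbouring carbon, and its four partners are C1, a hydroxyl group, one hydrogen and N5. N5 is the nitrogen of a methylamino group, and besides its link to C8 it bears a methyl group and one hydrogen. The reactant `C[NH:5][CH:8](O)[C:1](=[O:4])C(C)C` is an open chain with a hemiaminal carbon, C8, right next to a ketone carbonyl. Neither side of the reaction carries a formal charge, and the two species are isomers: no atom enters or leaves.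

The changes involve four atoms and four bonds. N5 leaves C8 for C1: C8-N5 breaks and N5-C1 forms. O4 takes up a link to C8: C8-O4 forms, and C1-O4 drops to a single bond. Two bonds form, one breaks and one changes its order, all in the same step. At the saddle point the reacting atoms form a ring of four atoms: C1, O4, C8 and N5. The isopropyl group, the hydroxyl group, the hydrogen on C8, and the methyl group and hydrogen on N5 keep their places as drawn, and C1 and C8 stay joined to each other.

The product `C[NH:5][C:1]1(C(C)C)[O:4][CH:8]1O` is an epoxide, with a new three-membered ring of C1, C8 and O4. C1 now bears the isopropyl group and the methylamino group, and C8 the hydroxyl group and its hydrogen.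

Gas phase, electronic energies, barriers from the minimum at the reactant end of the path; the geometries come from B3LYP-D3(BJ)/def2-SVP. 66.9 kcal/mol at M06-2X/def2-TZVP, 65.0 kcal/mol at ωB97M-V/def2-TZVP: this step's barrier moves by -1.9 kcal/mol between the two. The 96 steps of its class computed alike show -0.6 kcal/mol in the median for that change, eight of ten between -2.4 kcal/mol and +0.5 kcal/mol: this step lies inside that span. A next step of this class computed alike: its barrier at M06-2X/def2-TZVP plus the class's median, give or take 1.8 kcal/mol, is what to expect at ωB97M-V/def2-TZVP: it held in eight of ten or more of these steps. For this step the sum is 66.3 kcal/mol and the barrier at ωB97M-V/def2-TZVP 65.0 kcal/mol: 1.3 kcal/mol apart, within the allowance; without the median added the miss is 1.9 kcal/mol; this step is itself among the 96 steps counted.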